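On one side stands the diazo ester `CC[C:7](C(=O)OC)=[N+:6]=[N-:4]`. Its diazo carbon C7 carries an ethyl group and a methyl ester group and holds no hydrogen, and N6 joins it to the terminal nitrogen N4. On the other side stands cyclopropene, `C1[CH:9]=[CH:5]1`, a ring of three carbons. Its double bond joins C5 and C9, each of which bears one hydrogen, and the third ring atom is a methylene group. Nothing as drawn tells C5 from C9, so the two ends of the double bond offer one and the same target.

Which bonds have to change? The whole reaction is `CC[C:7](C(=O)OC)=[N+:6]=[N-:4].C1[CH:9]=[CH:5]1>>CC[C@:7]1(C(=O)OC)[N:6]=[N:4][C@H:5]2C[C@@H:9]12`. Two bonds form, C7-C9 and N4-C5, and a ring of five atoms closes through C7, N6, N4, C5 and C9. C5-C9 drops to a single bond, and so does C7-N6, which leaves N6 and N4 doubly bonded in the product. C7 ends up bonded to the ethyl group, the ester group, N6 and C9. The product is a five-membered ring with two adjacent nitrogens, fused at C5 and C9 to the three-membered ring that keeps the methylene group.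

Where, then, do the two paths part? The same bonds change on both, and the fork lies in the stereocentres alone. Path 1 leads to `CC[C@:7]1(C(=O)OC)[N:6]=[N:4][C@H:5]2C[C@H:9]21` and path 2 to `CC[C@:7]1(C(=O)OC)[N:6]=[N:4][C@@H:5]2C[C@@H:9]21`: C7 is written alike in the two products, while the descriptors at C5 and C9 are both reversed. The two products are diastereomers. At both transition states the reacting atoms form a ring of five atoms, and in both the ester carbonyl group is s-trans to the reacting C7-N6 double bond.

Which of the two should have the lower barrier? The forecaster pictured the groups on C7 sitting over the cyclopropene ring. It reasoned that the group facing the methylene bridge would feel the two hydrogens there. It thought that the ethyl group would take up more room in that region than the flat ester group. The forecaster expected that the ester carbonyl would enjoy a mild attraction to the developing pi system and that the ethyl group could offer none. The forecaster judged that the path with the ester group syn to the methylene bridge and the ethyl group away from it would have the lower barrier, and that this path would be path 1.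

Barriers are counted from the separated molecules; unless something else is named they are given in electronic energy, in the gas phase, at ωB97M-V/def2-TZVP//B3LYP-D3(BJ)/def2-SVP. As for the two barriers, the blind forecast that path 1 would have the lower barrier does not hold: the barrier in electronic energy above the separated molecules at ωB97M-V/def2-TZVP//B3LYP-D3(BJ)/def2-SVP in the gas phase on path 1, 10.3 kcal/mol, and that on path 2, 10.5 kcal/mol, are about the same.

In the calculation, the barrier in electronic energy above the separated molecules at ωB97M-V/def2-TZVP//B3LYP-D3(BJ)/def2-SVP in the gas phase of path 2 and that of path 1 lie 0.2 kcal/mol apart, which counts as about the same. Path 1 and path 2 lie too close to name a winner.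

The next question concerns the saddle points themselves. The bond orders are of Wiberg's kind, in the IAO basis, at B3LYP-D3(BJ)/def2-SVP. How far have the two new bonds come there? The two paths are about the same in the mean share of their change in bond order that the two forming bonds have made, the share of its change in bond order that C7-C9 has made, the share of its change in bond order that N4-C5 has made and the synchronicity, all at the transition state. Bond by bond, C7-C9 and N4-C5 are about equally far along at the transition state of path 2. On the position along the path, the transition state is early in both paths.

The two diastereomeric products remain to be compared. The reaction energy in electronic energy between the separate, relaxed molecules of the two sides at ωB97M-V/def2-TZVP//B3LYP-D3(BJ)/def2-SVP in the gas phase on path 1, -58.8 kcal/mol, and that on path 2, -58.9 kcal/mol, are about the same.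

One last pair of barriers belongs to the method that produced the geometries: the barrier in electronic energy above the separated molecules at B3LYP-D3(BJ)/def2-SVP in the gas phase on path 1, 6.3 kcal/mol, and that on path 2, 6.9 kcal/mol, are about the same.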